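In `Clc1cccc(/[CH:7]=[CH:4]/[CH2:6][O:3][CH:5]=[CH2:2])c1` an ether oxygen, O3, links a vinyl group, C5 and C2, to an allyl chain, C6, C4 and C7. A meta-chlorophenyl ring sits on C7. The chlorine stands on that ring, away from every reacting atom.

What must happen on the way to `Clc1cccc([C@@H:7]([CH2:2][CH:5]=[O:3])[CH:4]=[CH2:6])c1`? C2-C7 forms and O3-C6 breaks. C5-O3 rises to a double bond, and so does C6-C4. C2-C5 drops to a single bond, as does C4-C7. C7 ends with four different neighbours and is a stereocentre in the aldehyde. At the transition state the reacting atoms form a ring of six atoms, in the boat shape.

How high would the saddle point lie? The forecaster reasoned that C7 would give up its conjugation with the aryl ring on the way to a tetrahedral carbon. It reasoned that the aryl group would therefore help little and might push the barrier up somewhat. The remote chlorine was expected to count for little. The boat was expected to lie above the chair.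

How much energy would be released? The forecaster argued that the new carbonyl group should make the aldehyde the more stable side. It expected the lost conjugation of the alkene with the aryl ring to take back a part of that gain.

A convention is needed now: unless something else is named, an energy here is an electronic energy at ωB97M-V/def2-TZVP on geometries from B3LYP-D3(BJ)/def2-SVP in the gas phase, and a barrier is counted from the reactant at its lowest located minimum. For the climb the calculation gives a 38.0 kcal/mol barrier in electronic energy above the reactant at its lowest located minimum at ωB97M-V/def2-TZVP//B3LYP-D3(BJ)/def2-SVP in the gas phase. On the height of the saddle point, the blind forecast of 34.0 kcal/mol for the barrier in electronic energy above the reactant at its lowest located minimum at ωB97M-V/def2-TZVP//B3LYP-D3(BJ)/def2-SVP in the gas phase was 4.0 kcal/mol too low. The blind forecast of -15.0 kcal/mol for the reaction energy in electronic energy between the separate, relaxed molecules of the two sides at ωB97M-V/def2-TZVP//B3LYP-D3(BJ)/def2-SVP in the gas phase was 0.6 kcal/mol too low, which counts as a hit.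

What does the kind of energy do to this number? With zero-point energy, going from electronic energy to electronic energy with zero-point energy at B3LYP-D3(BJ)/def2-SVP in the gas phase lowers the barrier, counted from the reactant at its lowest located minimum, by 1.8 kcal/mol. The enthalpy of activation is the difference in enthalpy between the transition state and the reactant, that is, the electronic energy with zero-point and thermal terms added. For it, going from electronic energy to enthalpy at B3LYP-D3(BJ)/def2-SVP in the gas phase lowers the barrier, counted from the reactant at its lowest located minimum, by 2.0 kcal/mol. In harmonic free energy the result is a 37.0 kcal/mol barrier in free energy (harmonic, 1 atm) above the reactant at its lowest located minimum at ωB97M-V/def2-TZVP//B3LYP-D3(BJ)/def2-SVP in the gas phase. The other treatment of the low modes, at the other standard state, leads to a 36.8 kcal/mol barrier in free energy (low modes after Grimme, 1 M) above the reactant at its lowest located minimum at ωB97M-V/def2-TZVP//B3LYP-D3(BJ)/def2-SVP in the gas phase.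

From where else can the count start? Following the path back from the saddle point ends in a minimum of its own, and from there the calculation finds a 37.1 kcal/mol barrier in electronic energy above the minimum at the reactant end of the path at ωB97M-V/def2-TZVP//B3LYP-D3(BJ)/def2-SVP in the gas phase.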